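`CCc1ccc(/[N:8]=[CH:1]/[C:3](C)=[N+:9]=[N-:7])cc1`

Start with the groups, and look at the left-hand structure before anything happens to it. N8 carries a phenyl ring with an ethyl group in the para position, and a double bond joins N8 to C1. C1 carries one hydrogen and is bonded to C3. C3 carries a methyl group and the diazo unit, with N9 in the middle and N7 at the end; as drawn, N9 has the formal plus charge and N7 the formal minus charge. Now write out the step: `CCc1ccc(/[N:8]=[CH:1]/[C:3](C)=[N+:9]=[N-:7])cc1>>CCc1ccc(-[n:8]2[cH:1][c:3](C)[n:9][n:7]2)cc1`.

As drawn, from left to right, this step is a ring closure of an alpha-diazoimine to a 1,2,3-triazole.

What changes on paper? Read across the arrow: N8-N7 is the new bond, and N8, C1, C3, N9 and N7 make up a five-membered ring, so the open chain has closed.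

The saddle point and the minima on both sides were optimised at B3LYP-D3(BJ)/def2-SVP, and every other level you meet below is a single point on those geometries. So what is open? How high is the barrier, how much energy separates the two ends of the path, and what do those two numbers come to at each level?

One convention comes first: what follows is electronic energy at B3LYP-D3(BJ)/def2-SVP in the gas phase wherever nothing else is named, with each barrier counted from the minimum at the reactant end of the path. For this step the calculation finds a 6.6 kcal/mol barrier in electronic energy above the minimum at the reactant end of the path at B3LYP-D3(BJ)/def2-SVP in the gas phase. Beside it stands a reaction energy in electronic energy between the minima at the two ends of the path at B3LYP-D3(BJ)/def2-SVP in the gas phase that comes to -21.5 kcal/mol.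

Now go through the other levels one at a time. Keep the basis set and take away the dispersion term: what do you get? The step then has a 7.2 kcal/mol barrier in electronic energy above the minimum at the reactant end of the path at B3LYP/def2-SVP//B3LYP-D3(BJ)/def2-SVP in the gas phase. With it comes a reaction energy in electronic energy between the minima at the two ends of the path at B3LYP/def2-SVP//B3LYP-D3(BJ)/def2-SVP in the gas phase that comes to -20.5 kcal/mol. At B3LYP-D3(BJ)/def2-SVP, in electronic energy, the D3(BJ) dispersion term moves the barrier, counted from the minimum at the reactant end of the path, by 0.6 kcal/mol, which counts as about the same.

Next, take another functional on the same basis set. What does that give you? The calculation arrives at an 8.1 kcal/mol barrier in electronic energy above the minimum at the reactant end of the path at ωB97X-D/def2-SVP//B3LYP-D3(BJ)/def2-SVP in the gas phase. Next to it you have a reaction energy in electronic energy between the minima at the two ends of the path at ωB97X-D/def2-SVP//B3LYP-D3(BJ)/def2-SVP in the gas phase that comes to -27.4 kcal/mol. Going from B3LYP-D3(BJ)/def2-SVP to ωB97X-D/def2-SVP//B3LYP-D3(BJ)/def2-SVP, in electronic energy in the gas phase, raises the barrier, counted from the minimum at the reactant end of the path, by 1.5 kcal/mol.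

Finally, keep that functional and change the basis set. Where are you now? The step stands at a 9.5 kcal/mol barrier in electronic energy above the minimum at the reactant end of the path at ωB97X-D/def2-TZVP//B3LYP-D3(BJ)/def2-SVP in the gas phase. Its companion is a reaction energy in electronic energy between the minima at the two ends of the path at ωB97X-D/def2-TZVP//B3LYP-D3(BJ)/def2-SVP in the gas phase that comes to -25.3 kcal/mol. Going from B3LYP-D3(BJ)/def2-SVP to ωB97X-D/def2-TZVP//B3LYP-D3(BJ)/def2-SVP, in electronic energy in the gas phase, raises the barrier, counted from the minimum at the reactant end of the path, by 2.9 kcal/mol.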